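All right, let us put the two molecules on the board and read them slowly. On the left we draw `[CH:5]#[N+:9][CH2-:4]`, a chain of three heavy atoms. C5 at one end carries one hydrogen and is triple-bonded to N9, N9 in the middle bears the formal positive charge, and C4 at the other end is a methylene carbon with the formal negative charge. On the right we draw `[CH2:3]=[CH:8]C(=O)N(C)C`. Here C8 carries the dimethylamide group through its carbonyl carbon, and C3, its neighbour across the double bond, is a methylene end with nothing else on it. With labels on the reacting atoms, the whole change is `[CH:5]#[N+:9][CH2-:4].CN(C)C(=O)[CH:8]=[CH2:3]>>CN(C)C(=O)[C@H:8]1[CH2:4][N:9]=[CH:5][CH2:3]1`.

As drawn, from left to right, this step is a 1,3-dipolar cycloaddition of a nitrile ylide to an alkene.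

Two bonds form, C5-C3 and C4-C8. C3-C8 drops to a single bond. N9 takes no new bond of its own; in the drawing on the right it is double-bonded to C5 and single-bonded to C4, and its formal charge is gone. C4 keeps both its hydrogens, and C5 keeps its one. The drawn product holds a five-membered ring. The dimethylamide group stands on that ring at C8.

We now walk the path from the reactant end, and we agree on our terms at the board. Here the level is B3LYP-D3(BJ)/def2-SVP in the gas phase, energies are told in electronic energy and a barrier is measured from the complex of the two partners, save where something else is named. The bond orders are of Wiberg's kind, in the IAO basis.

The atoms to watch are C5 with C3, and C4 with C8. Once 1% of the stretch of the path in which the bonds change lies behind, the electronic energy at B3LYP-D3(BJ)/def2-SVP in the gas phase has come to 1.5 kcal/mol above the complex of the two partners; C5-C3 measures 2.78 Å (bond order 0.07), C4-C8 measures 3.02 Å (0.04).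

Where on the path does the transition state lie? The transition state comes at 32% of the stretch of the path in which the bonds change.

How high is the barrier there? The calculation finds a barrier of 4.2 kcal/mol in electronic energy above the complex of the two partners at B3LYP-D3(BJ)/def2-SVP in the gas phase. Beside it we write a barrier of 5.2 kcal/mol in electronic energy above the complex of the two partners at ωB97M-V/def2-TZVP//B3LYP-D3(BJ)/def2-SVP in the gas phase.

How far have the two forming bonds come there in bond order? At the transition state the two forming bonds stand, on average, at 22% of their change in bond order; under 40% counts as early and over 60% as late, so it is early; the per cent of the stretch measures something else, the place on the way. The path has a single stage.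

Now we turn back to C5-C3 and C4-C8, on the other side of the transition state. Once 99% of the stretch of the path in which the bonds change lies behind, the electronic energy at B3LYP-D3(BJ)/def2-SVP in the gas phase has come to 54.7 kcal/mol below the complex of the two partners; C5-C3 measures 1.52 Å (bond order 1.00), C4-C8 measures 1.78 Å (0.87).

The point at 99% of that stretch is not the path's end: its energy stands 10.7 kcal/mol above the minimum at the product end of the path. For the step as a whole we have a reaction energy that comes to -65.4 kcal/mol in electronic energy between the minima at the two ends of the path at B3LYP-D3(BJ)/def2-SVP in the gas phase. For steps of this kind the more reliable ωB97M-V/def2-TZVP puts the reaction energy about 8 kcal/mol lower than B3LYP-D3(BJ)/def2-SVP does, which would make it about -73 kcal/mol for this step.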